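`C[CH:1]=[C:8]=O.CC[CH:3]=[O:2]>>CC[C@H:3]1[C@H:1](C)[C:8](=O)[O:2]1`

`O=[C:8]=[CH:1]F.CC[CH:3]=[O:2]>>CC[C@@H:3]1[C@@H:1](F)[C:8](=O)[O:2]1`

One class holds both reactions shown: taken from left to right as drawn, either one is a [2+2] cycloaddition of a ketene with a carbonyl compound to a beta-lactone.

The methyl member and the fluoro member have the same aldehyde on the left-hand side, with C3 double-bonded to O2 at the end of its three-carbon chain. Beside it stands a ketene, in which C1 is double-bonded to C8 and C8 carries the carbonyl oxygen. The right-hand side of each is a single molecule, a beta-lactone with a four-membered ring of C1, C3, O2 and C8. Two bonds are new there: C1-C3 and C8-O2. C1-C8 drops to a single bond, and C3-O2 drops to a single bond. The one group that is changed is the group on C1: a methyl group in the methyl member, a fluoro group in the fluoro member. On each side it sits directly on C1, an atom whose bonds change.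

What is compared throughout is the electronic reaction energy in the gas phase; a difference of 1.0 kcal/mol or less is too close to call; above that, the lower reaction energy is the more negative or less positive one; the four numbers rest on the structures optimised at B3LYP-D3(BJ)/def2-SVP; one definition serves both members: right-hand side less left-hand side, taken between the separate, relaxed molecules of the two sides.

At B3LYP/def2-SVP, -28.8 kcal/mol is computed as the reaction energy of the methyl member, -39.8 kcal/mol as that of the fluoro member: a difference of 11.0 kcal/mol, and the fluoro member lies lower.

At B3LYP-D3(BJ)/def2-SVP the reaction energy of the methyl member is -33.3 kcal/mol and that of the fluoro member -43.5 kcal/mol; the two differ by 10.2 kcal/mol, with the fluoro member the lower.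

Subtracting the methyl member's reaction energy from the fluoro member's gives the energy of a formal exchange: the fluoro member's reaction forwards, the methyl member's backwards.

On going from B3LYP/def2-SVP to B3LYP-D3(BJ)/def2-SVP the reaction energy of the methyl member shifts by -4.5 kcal/mol, the one of the fluoro member by -3.7 kcal/mol: the difference goes from -11.0 kcal/mol to -10.2 kcal/mol, a change of 0.8 kcal/mol.

For this class the count runs over 461 pairs, which draw on 357 reactions: the median shift of a reaction energy is 5.4 kcal/mol in size, the median change of a difference 0.9 kcal/mol; eight in ten differences change by 1.5 kcal/mol or less; a lower member can be named at B3LYP/def2-SVP in 396 pairs: at B3LYP-D3(BJ)/def2-SVP the same member is lower in 379, the other in none, and the call is too close in 17; this pair was itself counted for the class.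

For a pair of the class that was not counted, estimate the difference at B3LYP-D3(BJ)/def2-SVP by the one at B3LYP/def2-SVP; eight times out of ten the two lie within 1.5 kcal/mol; the ranking is kept in 379 of 396 ranked pairs; single reaction energies are shifted at least twice as much, 5.4 kcal/mol against 0.9 kcal/mol in the median; the 1.5 kcal/mol reflects how the differences scatter, not how accurate either level is.

This pair's own difference changes by 0.8 kcal/mol between the two settings, within the rule's 1.5 kcal/mol; the ranking is the same both times: the fluoro member lies lower at B3LYP/def2-SVP and at B3LYP-D3(BJ)/def2-SVP.

How often such an estimate holds was counted on some computed cases of the class; for further cases it may hold less often.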